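Look at the board with me: `O=[C:1]1[O:10][C@H:11]2[CH:8]=[CH:5][C@:6]1(Cl)[C:4](C1CC1)=[CH:7]2>>O=[C:1]=[O:10].Cl[c:6]1[cH:5][cH:8][cH:11][cH:7][c:4]1C1CC1`. The forecaster thought that the six carbons outside the bridge should become a benzene ring, and it reasoned that the bridge of C1 and O10 should leave as carbon dioxide.

What can you read off the drawing yourself? C1 and O10 form a two-atom bridge, with C1 on C6 and O10 on C11. C6 carries the chlorine, C4 carries the cyclopropyl group, and the double bonds of the bicycle are C5-C8 and C4-C7. Two bonds break, C6-C1 and C11-O10. The carbons C4, C5, C6, C7, C8 and C11 end up in the benzene ring, which keeps the chlorine and the cyclopropyl group.

As drawn, from left to right, this step is a retro-Diels-Alder loss of carbon dioxide from the bicyclic adduct of a 2-pyrone and an alkyne.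

Now put yourself in the forecaster's seat, with only these structures to go on. What should the transition state look like? The forecaster reasoned that the driving force would be very large, since a bicycle is traded for a linear triatomic and a benzene ring. It concluded that the transition state should be early, with both breaking bonds only moderately stretched. The forecaster inferred a value for the barrier from that picture.

And the two distances? The forecaster argued that C11-O10 should loosen readily, since that would place partial positive character on C11, next to the C5-C8 double bond. The forecaster thought that the C6-C1 distance should still be the longer of the two, since carbon-carbon bonds are intrinsically longer.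

Now you leave the forecast and open the calculation. It locates a saddle point with a single imaginary frequency of 598i cm-1.

How high is the climb? Unless something else is named, an energy here is a free energy (harmonic, 1 M) at ωB97M-V/def2-TZVP on geometries from B3LYP-D3(BJ)/def2-SVP in the gas phase and a barrier is counted from the reactant at its lowest located minimum. For this step the calculation gives a barrier that comes to 16.0 kcal/mol in free energy (harmonic, 1 M) above the reactant at its lowest located minimum at ωB97M-V/def2-TZVP//B3LYP-D3(BJ)/def2-SVP in the gas phase. The blind forecast of 22.0 kcal/mol for the barrier in free energy (harmonic, 1 M) above the reactant at its lowest located minimum at ωB97M-V/def2-TZVP//B3LYP-D3(BJ)/def2-SVP in the gas phase proved 6.0 kcal/mol too high. The step as a whole comes with a reaction energy of -57.9 kcal/mol in free energy (harmonic, 1 M) between the separate, relaxed molecules of the two sides at ωB97M-V/def2-TZVP//B3LYP-D3(BJ)/def2-SVP in the gas phase.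

What about the geometry at the top of that climb? Take the carbon-carbon bond of the bridge. The optimised structures have C6-C1 at 1.57 Å at the reactant end of the path and C6-C1 at 1.80 Å at the transition state. The forecast of 2.25 Å for C6-C1 proved 0.45 Å too long.

Next, the carbon-oxygen bond of the bridge. Here you find C11-O10 at 1.47 Å at the reactant end of the path and C11-O10 at 1.89 Å at the transition state. The forecast of 2.05 Å for C11-O10 proved 0.16 Å too long. The guess that C6-C1 would be the longer of the two at the transition state did not hold.

How far have the bonds come by then? Bond orders are Wiberg bond orders in the IAO basis and charges are IAO charges, at B3LYP-D3(BJ)/def2-SVP. The two bonds on their way out show a C6-C1 bond order of 0.60 at the transition state and a C11-O10 bond order of 0.46. Around the carbon ring, the saddle point has a C5-C8 bond order of 1.73 and a C4-C7 bond order of 1.65. The departing fragment has an O10-C1 bond order of 1.40.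

What does the motion over the saddle look like? C6-C1 makes up 48% of the stretching of the two breaking bonds in the imaginary mode, and C11-O10 makes up 52% of the stretching of the two breaking bonds in the imaginary mode. Along the path the bonds change in one stage, with a synchronicity of 0.79 at the transition state.

Finally, put the progress of each bond on the board. C6-C1 has made 31% of its change in bond order at the transition state, and C11-O10 has made 47% of its change in bond order. C11-O10 is further along than C6-C1 at the transition state. On average the two breaking bonds stand at 39% of their change in bond order at the transition state.

The blind forecast that the transition state would be early holds: the transition state is early.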